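Notes to self on a pair of cycloadditions that differ in one group. Start with what is drawn. The diene is a five-membered carbocycle, `C[C:7]1=[CH:6]C[CH:9]=[CH:2]1` in the methyl member and `N#C[C:7]1=[CH:6]C[CH:9]=[CH:2]1` in the cyano member. Its four diene carbons run C6, C7, C2, C9, and the group that varies sits on C7. C7 itself takes up no new bond; it is the direct neighbour of C6, which does. The partner is the same aldehyde both times, `FC(F)(F)[CH:1]=[O:8]`, with a trifluoromethyl group on the carbonyl carbon C1. Two bonds form: C6-C1 forms, and C9-O8 forms. The reacting atoms make a ring of six atoms at the transition state, exo in both members, and the methyl product is `CC1=C[C@@H]2C[C@H]1[C@@H](C(F)(F)F)O2`.

Now the blind reasoning from the structures alone. The forecaster reasoned that the trifluoromethyl group leaves the aldehyde short of electrons, with its empty orbital centred on C1. It reasoned that the diene would then be the donating partner, and that the barrier would depend on the height of the filled diene orbital and its weight on C6. A methyl group on C7 was expected to push that orbital up and to concentrate it on C6. A cyano group there was expected to pull the orbital down and to drain C6. The forecaster expected the methyl member to have the lower barrier by a clear gap.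

Convention for the energies: unless something else is named, an energy here is an electronic energy at ωB97M-V/def2-TZVP on geometries from B3LYP-D3(BJ)/def2-SVP in the gas phase, and a barrier is counted from the separated molecules. Which member: the blind forecast that the methyl member would have the lower barrier holds: the barrier in electronic energy above the separated molecules at ωB97M-V/def2-TZVP//B3LYP-D3(BJ)/def2-SVP in the gas phase for the cyano member, 15.5 kcal/mol, is higher than that for the methyl member, 10.3 kcal/mol. The blind forecast of 4.0 kcal/mol for the gap by which the methyl member would lie below the other, both barriers taken in electronic energy above the separated molecules at ωB97M-V/def2-TZVP//B3LYP-D3(BJ)/def2-SVP in the gas phase, came out 1.2 kcal/mol too small, which counts as a hit. Written as one difference, the barrier in electronic energy above the separated molecules at ωB97M-V/def2-TZVP//B3LYP-D3(BJ)/def2-SVP in the gas phase of the cyano member lies 5.2 kcal/mol above that of the methyl member.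

Next, each transition state in turn. For bookkeeping, charges are IAO charges and bond orders are Wiberg bond orders in the IAO basis, at B3LYP-D3(BJ)/def2-SVP. The bond next to the varied group is C6-C1, and I set it against C9-O8. In the calculation, at the transition state of the methyl member, C6-C1 is further along than C9-O8. Likewise, at the transition state of the cyano member, C6-C1 is further along than C9-O8. Side by side, the two members are about the same in the share of its change in bond order that C6-C1 has made, the share of its change in bond order that C9-O8 has made, the charge on C9 and the charge on C1, all at the transition state. What differs is found on two atoms. On the carbon beside the substituent, the charge on C6 at the transition state of the methyl member, -0.15 e, is more negative than that at the transition state of the cyano member, -0.12 e. On the aldehyde oxygen, the charge on O8 at the transition state of the cyano member, -0.45 e, is more positive than that at the transition state of the methyl member, -0.49 e.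

Where the step ends: the reaction energy in electronic energy between the separate, relaxed molecules of the two sides at ωB97M-V/def2-TZVP//B3LYP-D3(BJ)/def2-SVP in the gas phase for the methyl member, -22.0 kcal/mol, is lower than that for the cyano member, -19.4 kcal/mol. Finally the barriers on the geometry's own method: the barrier in electronic energy above the separated molecules at B3LYP-D3(BJ)/def2-SVP in the gas phase for the methyl member, 5.6 kcal/mol, is lower than that for the cyano member, 9.9 kcal/mol.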